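`CCC=[C:4]=[O:3].CC[C:7](C)=[C:8]=O`

Let's stand at the board and mark what has to change. Two bonds have to form, C7-C4 and C8-O3. C7-C8 drops to a single bond, and C4-O3 drops to a single bond as well. Written out with its labels, the reaction is `CCC=[C:4]=[O:3].CC[C:7](C)=[C:8]=O>>CC/C=[C:4]1\[O:3][C:8](=O)[C@@:7]1(C)CC`.

C4 and C8 are the central carbons of the two ketenes. O3 starts out on C4, and C7 carries a methyl and an ethyl group. In the product, a four-membered ring runs through C4, O3, C8 and C7. C8 keeps its second oxygen as a carbonyl group, and C4 keeps its double bond to the carbon bearing the other ethyl group. The step drawn here, read from left to right, is a [2+2] cycloaddition of two ketenes to a 4-alkylidene beta-lactone (the diketene type).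

The drawing tells us which atoms are involved and leaves the energies open. How high is the saddle point between these two molecules and this product? And how far does that number differ from level to level? We work with one set of geometries: the saddle point and the minima on both sides were optimised at B3LYP-D3(BJ)/def2-SVP, and every other level is a single point on those geometries. What follows is electronic energy at B3LYP-D3(BJ)/def2-SVP in the gas phase wherever nothing else is named, with each barrier counted from the separated molecules.

Beginning with the level that produced the structures, the calculation gives a 15.3 kcal/mol barrier in electronic energy above the separated molecules at B3LYP-D3(BJ)/def2-SVP in the gas phase. The first single point changes the basis set and returns a 14.3 kcal/mol barrier in electronic energy above the separated molecules at B3LYP-D3(BJ)/6-31G(d)//B3LYP-D3(BJ)/def2-SVP in the gas phase. Now we bring in a new functional on the basis set of the optimisation, and the saddle point comes to a 16.3 kcal/mol barrier in electronic energy above the separated molecules at ωB97X-D/def2-SVP//B3LYP-D3(BJ)/def2-SVP in the gas phase. Its partner with the other basis set brings an 18.2 kcal/mol barrier in electronic energy above the separated molecules at ωB97X-D/def2-TZVP//B3LYP-D3(BJ)/def2-SVP in the gas phase. Two further functionals remain, and the first of them yields a 17.6 kcal/mol barrier in electronic energy above the separated molecules at M06-2X/def2-TZVP//B3LYP-D3(BJ)/def2-SVP in the gas phase. The last single point arrives at a 16.4 kcal/mol barrier in electronic energy above the separated molecules at ωB97M-V/def2-TZVP//B3LYP-D3(BJ)/def2-SVP in the gas phase.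

Now the far end of the step, the ring product set against the two separate ketenes. For the structures as optimised, the calculation finds a -34.3 kcal/mol reaction energy in electronic energy between the separate, relaxed molecules of the two sides at B3LYP-D3(BJ)/def2-SVP in the gas phase. The change of basis set brings a -35.4 kcal/mol reaction energy in electronic energy between the separate, relaxed molecules of the two sides at B3LYP-D3(BJ)/6-31G(d)//B3LYP-D3(BJ)/def2-SVP in the gas phase. In the same sequence, the next single point has a -40.1 kcal/mol reaction energy in electronic energy between the separate, relaxed molecules of the two sides at ωB97X-D/def2-SVP//B3LYP-D3(BJ)/def2-SVP in the gas phase, and its partner has a -33.7 kcal/mol reaction energy in electronic energy between the separate, relaxed molecules of the two sides at ωB97X-D/def2-TZVP//B3LYP-D3(BJ)/def2-SVP in the gas phase. The last two single points come to a -32.7 kcal/mol reaction energy in electronic energy between the separate, relaxed molecules of the two sides at M06-2X/def2-TZVP//B3LYP-D3(BJ)/def2-SVP in the gas phase and a -35.3 kcal/mol reaction energy in electronic energy between the separate, relaxed molecules of the two sides at ωB97M-V/def2-TZVP//B3LYP-D3(BJ)/def2-SVP in the gas phase.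

How far does each level stand from the barrier we began with? We take them in the same sequence. In electronic energy in the gas phase, the change from B3LYP-D3(BJ)/def2-SVP to B3LYP-D3(BJ)/6-31G(d)//B3LYP-D3(BJ)/def2-SVP moves the barrier, counted from the separated molecules, by 1.0 kcal/mol, which counts as about the same. For the next single point, in electronic energy in the gas phase, the change from B3LYP-D3(BJ)/def2-SVP to ωB97X-D/def2-SVP//B3LYP-D3(BJ)/def2-SVP moves the barrier, counted from the separated molecules, by 0.9 kcal/mol, which counts as about the same. With the other basis set, in electronic energy in the gas phase, the change from B3LYP-D3(BJ)/def2-SVP to ωB97X-D/def2-TZVP//B3LYP-D3(BJ)/def2-SVP raises the barrier, counted from the separated molecules, by 2.9 kcal/mol. Finally, in electronic energy in the gas phase, the change from B3LYP-D3(BJ)/def2-SVP to M06-2X/def2-TZVP//B3LYP-D3(BJ)/def2-SVP raises the barrier, counted from the separated molecules, by 2.3 kcal/mol.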